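`C/[CH:9]=[CH:2]/[CH:5]=[CH2:1].COC(=O)C[CH:7]=[O:6]`

On the diene, the end carbon C9 carries a methyl group, and the other end, C1, is a bare methylene. On the aldehyde, C7 is doubly bonded to O6 and carries a methylene group, and the ester group sits on that methylene. The reaction as drawn is `C/[CH:9]=[CH:2]/[CH:5]=[CH2:1].COC(=O)C[CH:7]=[O:6]>>COC(=O)C[C@H:7]1[CH2:1][CH:5]=[CH:2][C@@H:9](C)[O:6]1`. As drawn, from left to right, this step is a hetero-Diels-Alder reaction of a diene with a heterodienophile. The bond C1-C7 forms and the bond C9-O6 forms, so a six-membered ring closes. C5-C2 rises to a double bond. C1-C5 drops to a single bond, C2-C9 drops to a single bond and C7-O6 drops to a single bond.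

The forecaster reasoned that the ester group one carbon away from C7 would make that carbonyl carbon somewhat more electrophilic than in a plain aliphatic aldehyde. The forecaster thought that the carbonyl would still lack a strongly withdrawing group directly on it, and it expected a sluggish reaction. The forecaster reasoned that the methyl group on C9 would add a small cost at the transition state. The forecaster argued that a carbon-carbon pi bond and a carbon-oxygen pi bond would give way to a new carbon-carbon sigma bond and a new carbon-oxygen sigma bond. It expected the strong carbon-oxygen sigma bond to make the step clearly release energy. The forecaster thought that losing the strong carbonyl pi bond would take back part of that gain.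

Here the level is ωB97M-V/def2-TZVP//B3LYP-D3(BJ)/def2-SVP in the gas phase, energies are told in electronic energy and a barrier is measured from the separated molecules, save where something else is named. The climb to the saddle point comes to a barrier of 19.9 kcal/mol in electronic energy above the separated molecules at ωB97M-V/def2-TZVP//B3LYP-D3(BJ)/def2-SVP in the gas phase. The blind forecast of 27.0 kcal/mol for the barrier in electronic energy above the separated molecules at ωB97M-V/def2-TZVP//B3LYP-D3(BJ)/def2-SVP in the gas phase came out 7.1 kcal/mol too high.

A chemist planning a reaction wants more than the bare electronic figure. Next comes a barrier of 22.3 kcal/mol in electronic energy with zero-point energy above the separated molecules at ωB97M-V/def2-TZVP//B3LYP-D3(BJ)/def2-SVP in the gas phase. The following stop is a barrier of 21.2 kcal/mol in enthalpy above the separated molecules at ωB97M-V/def2-TZVP//B3LYP-D3(BJ)/def2-SVP in the gas phase. The calculation then arrives at a barrier of 36.0 kcal/mol in free energy (harmonic, 1 atm) above the separated molecules at ωB97M-V/def2-TZVP//B3LYP-D3(BJ)/def2-SVP in the gas phase. Changing the standard state gives a barrier of 34.1 kcal/mol in free energy (harmonic, 1 M) above the separated molecules at ωB97M-V/def2-TZVP//B3LYP-D3(BJ)/def2-SVP in the gas phase.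

The treatment of low modes after Grimme lets each vibration's entropy lie between that of a harmonic oscillator and that of a free rotor, the softer the vibration the closer to the rotor, while zero-point energy and enthalpy stay harmonic. That treatment yields a barrier of 36.5 kcal/mol in free energy (low modes after Grimme, 1 atm) above the separated molecules at ωB97M-V/def2-TZVP//B3LYP-D3(BJ)/def2-SVP in the gas phase. With the standard state changed as well, the figure is a barrier of 34.6 kcal/mol in free energy (low modes after Grimme, 1 M) above the separated molecules at ωB97M-V/def2-TZVP//B3LYP-D3(BJ)/def2-SVP in the gas phase.

Now to where the step leads. The path shows a -20.7 kcal/mol reaction energy in electronic energy between the minima at the two ends of the path at B3LYP-D3(BJ)/def2-SVP in the gas phase. The step has a -23.2 kcal/mol reaction energy in electronic energy between the minima at the two ends of the path at ωB97M-V/def2-TZVP//B3LYP-D3(BJ)/def2-SVP in the gas phase. The calculation reports a -30.6 kcal/mol reaction energy in electronic energy between the separate, relaxed molecules of the two sides at ωB97M-V/def2-TZVP//B3LYP-D3(BJ)/def2-SVP in the gas phase. The blind forecast of -20.0 kcal/mol for the reaction energy in electronic energy between the separate, relaxed molecules of the two sides at ωB97M-V/def2-TZVP//B3LYP-D3(BJ)/def2-SVP in the gas phase came out 10.6 kcal/mol too high.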